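`[cH:2]1[c:3]2[c:1]([cH:4]c(cc2[nH]n1)C(F)(F)F)-[c:8]1[c:9]([O:5]C)nc(c[cH:6]1)OC`

The part that moves is the bond C1-C8, and you asked what it costs to spin a ring about it. C1 sits on the six-membered ring of a fused pair that carries the trifluoromethyl group, and C8 sits on a pyridine ring with methoxy groups: `[cH:2]1[c:3]2[c:1]([cH:4]c(cc2[nH]n1)C(F)(F)F)-[c:8]1[c:9]([O:5]C)nc(c[cH:6]1)OC`

The motion is a rotation about the bond between two aromatic rings, by way of the flat form. Of the four atoms beside the axis, C4 bears a hydrogen, C3 belongs to a fused ring, C6 bears a hydrogen and C9 bears a methoxy group. In the flat form C3 lines up with C6, and C4 with C9. The origin of energies and coordinates is OrbMol v2, a neural network potential.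

The forecaster, working from the drawing alone, saw H2 on the five-membered ring reaching toward the other ring, splayed outward and thus less intrusive than the matching hydrogen in a naphthalene. It took the methoxy group to lie in its ring plane with the methyl turned toward the ring nitrogen, leaving O5 presenting only lone pairs, a small ortho group perhaps drawing slight attraction from nearby polarised hydrogens. In the flat form it judged H2 pressing on H6 to be the main clash, milder than in a phenylnaphthalene but worse than in biphenyl. The contact of H4 with O5 seemed to add only modest strain, eased by weak attraction and by opening bond angles, and the trifluoromethyl group helped a little by polarising H4. Conjugation across the bond offered slight relief at planarity. It concluded that the barrier was low and the minimum clearly twisted, as with other singly ortho-substituted biaryls carrying a peri-type hydrogen.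

The potential was fitted to ωB97M-V/def2-TZVPD. Take the geometry first. Before the turn the angle between the two ring planes is about 45°, at the saddle point 0°, after the turn about 50°. On the twist at the start the forecaster named 50°, which is about 5° too wide. The torsion angle C3-C1-C8-C9 measures 180° at the saddle. Where C3 passes C6, the nearest approach is H2···H6 at 1.76 Å. Where C4 passes C9, H4···O5 closes to 1.98 Å in the transition state. C1-C8 is 1.48 Å before the turn, 1.49 Å in the transition structure and 1.48 Å after the turn. The angle C1-C8-C6 stays at 121° throughout.

Now, what does the turn cost? Values are gas-phase electronic energy, counted from the starting minimum. The turn faces a barrier of 6.5 kcal/mol. The path started from one starting conformer. For the barrier the guess stood at 5.0 kcal/mol, 1.5 kcal/mol too low. The end lies at 0.1 kcal/mol against the start, which counts as level. Only this passage was computed, not the one that brings C3 past C9.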